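Given `COC(=O)Cc1cc[n:6]cc1.C[C:2](=[O:4])[O:1][OH:7]>>COC(=O)Cc1cc[n+:6]([O-:7])cc1.C[C:2]([OH:4])=[O:1]`, which bonds have to be made and broken, and how far is the barrier of a step like this corrected?

As drawn, from left to right, this step is an oxidation of a pyridine at nitrogen to its N-oxide by a peracid.

Two bonds have to be made, N6-O7 and H7-O4, and two have to be broken, O7-H7 and O7-O1. Take the two molecules in turn. The one that carries N6 is a substituted pyridine. Its six-membered ring holds one nitrogen, N6, bonded to two ring carbons and carrying neither a hydrogen nor a formal charge. The ring carbon opposite N6 bears a methylene group, and this methylene is joined to the carbonyl carbon of a methyl ester. The other molecule is peracetic acid. Its carbonyl carbon, C2, bears a methyl group, is double-bonded to O4 and is single-bonded to O1. O1 is joined to O7, and O7 carries H7. Both bonds to be broken therefore lie at O7, the oxygen that N6 receives. H7 stays within the atoms of the peracid and ends on O4. At C2, the O1-C2 bond rises to a double bond, and the C2-O4 bond drops to a single bond. What is new in the products is a formal positive charge on N6, which now bears O7 with a formal negative charge, and a hydroxyl group made of O4 and H7 on C2, in acetic acid.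

One level throughout, B3LYP-D3(BJ)/def2-SVP, geometries and harmonic frequencies included; 298.15 K, ideal gases at 1 atm each; in this class two molecules meet at the saddle point; each barrier is taken from the separated molecules.

To reach a free energy of activation the electronic barrier is corrected for zero-point energy, for thermal enthalpy and, through minus the temperature times its change, for entropy.

On this step a correction of +9.8 kcal/mol links the electronic barrier, 11.9 kcal/mol, to the barrier in free energy, 21.7 kcal/mol.

+10.1 kcal/mol is the entropy term by itself: where two molecules moved and turned freely, one unit does so at the saddle point, and the rest has become vibration.

A median correction of +10.2 kcal/mol comes from 58 counted steps of the class; the range +9.7 kcal/mol to +12.4 kcal/mol covers four of five; the step told here lies inside that range.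

A margin of 2.2 kcal/mol around the electronic barrier plus 10.2 kcal/mol took in at least four in five of these steps: keep it for a further step.

On this step the rule predicts 22.1 kcal/mol, the calculation finds 21.7 kcal/mol, 0.4 kcal/mol away, inside the margin.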